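`CC(C)(C)[N+:1](=[CH2:6])[O-:7].FC(F)(F)OC[C:2]#[CH:3]`

The bonds to be made are C6-C3 and O7-C2, in the reaction `CC(C)(C)[N+:1](=[CH2:6])[O-:7].FC(F)(F)OC[C:2]#[CH:3]>>CC(C)(C)[N:1]1[CH2:6][CH:3]=[C:2](COC(F)(F)F)[O:7]1`. As drawn, from left to right, this step is a 1,3-dipolar cycloaddition of a nitrone to an alkyne. The nitrone `[CH2:6]=[N+:1]([O-:7])C(C)(C)C` carries a tert-butyl group on N1, which bears a formal positive charge, while O7 bears the formal negative charge and C6 is the methylene end. The alkyne `[CH:3]#[C:2]COC(F)(F)F` ends in C3, a terminal carbon with its hydrogen, and C2 holds a methylene group with a trifluoromethoxy group on it. C6 bonds to C3 and O7 bonds to C2, so the substituent ends up on the ring carbon joined to O7. Nothing has to be broken outright: C6-N1 drops to a single bond, and C3-C2, a triple bond in the alkyne, stands as a double bond in the product. The product is drawn with no formal charges, and its ring holds five atoms: N1, C6, C3, C2 and O7.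

The search for the saddle point took place at B3LYP-D3(BJ)/def2-SVP in the gas phase, and the minima on both sides were optimised there too. At the saddle point the reacting atoms form a ring of five atoms. Every other level in this discussion is a single point on those structures. Unless something else is named, an energy here is an electronic energy at B3LYP-D3(BJ)/def2-SVP in the gas phase and a barrier is counted from the separated molecules. How high is the barrier at this saddle point? How far does its number differ from one level to the next, and what becomes of the reaction energy?

The shifts come before the barriers, one level at a time. From B3LYP-D3(BJ)/def2-SVP to B3LYP/6-31G(d)//B3LYP-D3(BJ)/def2-SVP the barrier, counted from the separated molecules, rises by 6.1 kcal/mol; both barriers are in electronic energy in the gas phase. Next, from B3LYP-D3(BJ)/def2-SVP to M06-2X/6-31G(d)//B3LYP-D3(BJ)/def2-SVP the barrier, counted from the separated molecules, rises by 1.9 kcal/mol; both barriers are in electronic energy in the gas phase. Last, from B3LYP-D3(BJ)/def2-SVP to M06-2X/6-311+G(d,p)//B3LYP-D3(BJ)/def2-SVP the barrier, counted from the separated molecules, rises by 4.4 kcal/mol; both barriers are in electronic energy in the gas phase.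

Now the barriers themselves, in the same sequence, beginning from the level of the geometry. The calculation assigns the saddle point a barrier of 3.7 kcal/mol above the separated molecules, in electronic energy at B3LYP-D3(BJ)/def2-SVP in the gas phase. The first single point assigns it a barrier of 9.8 kcal/mol above the separated molecules, in electronic energy at B3LYP/6-31G(d)//B3LYP-D3(BJ)/def2-SVP in the gas phase. Next stands a barrier of 5.6 kcal/mol above the separated molecules, in electronic energy at M06-2X/6-31G(d)//B3LYP-D3(BJ)/def2-SVP in the gas phase. The third single point brings a barrier of 8.1 kcal/mol above the separated molecules, in electronic energy at M06-2X/6-311+G(d,p)//B3LYP-D3(BJ)/def2-SVP in the gas phase.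

The far end of the step remains, where the two reactants have become the single ring `CC(C)(C)N1CC=C(COC(F)(F)F)O1`. Its computed value is a reaction energy that comes to -53.1 kcal/mol between the separate, relaxed molecules of the two sides, in electronic energy at B3LYP-D3(BJ)/def2-SVP in the gas phase. The first single point yields a reaction energy that comes to -48.2 kcal/mol between the separate, relaxed molecules of the two sides, in electronic energy at B3LYP/6-31G(d)//B3LYP-D3(BJ)/def2-SVP in the gas phase. Next stands a reaction energy that comes to -58.2 kcal/mol between the separate, relaxed molecules of the two sides, in electronic energy at M06-2X/6-31G(d)//B3LYP-D3(BJ)/def2-SVP in the gas phase. The third single point brings a reaction energy that comes to -51.5 kcal/mol between the separate, relaxed molecules of the two sides, in electronic energy at M06-2X/6-311+G(d,p)//B3LYP-D3(BJ)/def2-SVP in the gas phase.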